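`[CH:6]#[N+:1][S-:3].C/[CH:8]=[N:4]/c1ccccc1`

What happens to the barrier of this ring closure when the hydrogen on C6 gives way to a trifluoromethyl group, and what at the transition state goes with it? I start with the hydrogen member, drawn whole: `[CH:6]#[N+:1][S-:3].C/[CH:8]=[N:4]/c1ccccc1>>C[C@H:8]1[S:3][N:1]=[CH:6][N:4]1c1ccccc1`. Now the two partners, one at a time. The first is `[CH:6]#[N+:1][S-:3]`, a chain of three atoms with C6 at one end and S3 at the other. As drawn, N1 holds the positive formal charge and S3 the negative one. The second is `C/[CH:8]=[N:4]/c1ccccc1`, with its double bond between N4 and C8. C8 carries a methyl group, and N4 carries a phenyl ring.

I pair up the ends. C6 takes N4, and S3 takes C8. Two bonds form: C6-N4 and S3-C8. The ring closes through S3, N1, C6, N4 and C8. C6-N1 drops to a double bond. N4-C8 drops to a single bond.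

Now the other member. Its first partner is `FC(F)(F)[C:6]#[N+:1][S-:3]`, and its second partner stays as it was. The one change stands directly on C6, an atom that gains a bond in this step. That settles where to look. Three questions are open. Does the barrier shift, and in which direction? How do the new bonds stand at each transition state? What happens to the charges on the atoms that meet?

I take the energy first, and I fix the convention now: barriers are counted from the separated molecules; unless something else is named they are given in electronic energy, in the gas phase, at ωB97M-V/def2-TZVP//B3LYP-D3(BJ)/def2-SVP. In the calculation, from the hydrogen member to the trifluoromethyl member the barrier in electronic energy above the separated molecules at ωB97M-V/def2-TZVP//B3LYP-D3(BJ)/def2-SVP in the gas phase goes down by 4.8 kcal/mol, from 2.7 kcal/mol to -2.1 kcal/mol.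

Next, the two transition states. Before I read them, I fix the terms: by bond order is meant the Wiberg bond order in the IAO basis, by charge the IAO charge, at B3LYP-D3(BJ)/def2-SVP. The group stands on C6. The bond to ask about is C6-N4, with S3-C8 beside it. How do these two stand in the trifluoromethyl member? At the transition state of the trifluoromethyl member, S3-C8 is less advanced than C6-N4. Where on the path do the two saddle points lie? The transition state is early in both members. I set the two members side by side, and one finding comes at once: the two members are about the same in the mean share of their change in bond order that the two forming bonds have made, the charge on S3 and the charge on C8, all at the transition state. I leave that there and turn to what differs.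

How evenly do the bonds change? The synchronicity at the transition state of the hydrogen member, 0.79, is larger than that at the transition state of the trifluoromethyl member, 0.51. Where does each step end? The reaction energy in electronic energy between the separate, relaxed molecules of the two sides at ωB97M-V/def2-TZVP//B3LYP-D3(BJ)/def2-SVP in the gas phase for the hydrogen member, -49.1 kcal/mol, is higher than that for the trifluoromethyl member, -54.4 kcal/mol. One more look at the barriers, this time with the energies of the geometry step: the barrier in electronic energy above the separated molecules at B3LYP-D3(BJ)/def2-SVP in the gas phase for the hydrogen member, -1.2 kcal/mol, is higher than that for the trifluoromethyl member, -6.7 kcal/mol.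

Now the charges, starting at the atom that carries the group. The charge on C6 at the transition state of the trifluoromethyl member, 0.07 e, is more positive than that at the transition state of the hydrogen member, 0.01 e. I go on to the other end of the forming bond. The charge on N4 at the transition state of the hydrogen member, -0.23 e, is more negative than that at the transition state of the trifluoromethyl member, -0.19 e.

Does the barrier go along with the charge on N4 in this pair?

In this pair the lower barrier in electronic energy above the separated molecules at ωB97M-V/def2-TZVP//B3LYP-D3(BJ)/def2-SVP in the gas phase goes with the less negative charge on N4 at the transition state.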